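`[CH:7]#[N+:2][NH-:1].Brc1ccc(C[C:8]#[CH:6])cc1`

Two bonds have to be made, C7-C8 and N1-C6, in the step `[CH:7]#[N+:2][NH-:1].Brc1ccc(C[C:8]#[CH:6])cc1>>Brc1ccc(C[c:8]2[cH:7][n:2][nH:1][cH:6]2)cc1`. The step drawn here, read from left to right, is a 1,3-dipolar cycloaddition of a nitrile imine to an alkyne. In the nitrile imine, C7 bears one hydrogen and is joined by a triple bond to N2, which carries a formal positive charge; N2 is bonded to N1, which bears one hydrogen and a formal negative charge. In the alkyne, C6 is the terminal carbon with its hydrogen, and C8 carries a methylene group, which links the triple bond to a benzene ring with a bromine para to that methylene group. The benzene ring and its bromine stand outside the reacting atoms and are untouched in the drawing. C7 is joined to C8 and N1 to C6, so a ring closes with five atoms: C8, C7, N2, N1 and C6. No bond has to be broken outright: each link between atoms in the two partners stands again in the new ring. C7-N2 and C8-C6 are drawn as triple bonds on the left and stand as ring bonds on the right. The product as drawn is neutral at every atom, and the methylene group stays on C8.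

Two conventions hold for the path. Unless something else is named, barriers are counted from the complex of the two partners and given in electronic energy, in the gas phase, at B3LYP-D3(BJ)/def2-SVP. The bond orders are of Wiberg's kind, in the IAO basis and the charges are IAO charges. The atoms to look at are the pairs C7 with C8 and N1 with C6. For these pairs, the point at 3% of the stretch of the path in which the bonds change has an electronic energy at B3LYP-D3(BJ)/def2-SVP in the gas phase of 8.2 kcal/mol above the complex of the two partners, with 2.59 Å for C7-C8 (bond order 0.08), 2.58 Å for N1-C6 (0.08). How high is the barrier? In the computed profile the climb comes to an 11.8 kcal/mol barrier above the complex of the two partners, in electronic energy at B3LYP-D3(BJ)/def2-SVP in the gas phase, and right beside it stands a 13.5 kcal/mol barrier above the complex of the two partners, in electronic energy at ωB97M-V/def2-TZVP//B3LYP-D3(BJ)/def2-SVP in the gas phase. Where does the transition state lie? The transition state is reached at 22% of the stretch of the path in which the bonds change. How far have the bond changes come at that point? Judged by how far the bond changes have come at the transition state, 17% on average (under 40% early, over 60% late), the transition state is early; the per cent of the stretch says where it lies on the way, which is another measure. The path runs in one stage.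

Back at C7-C8 and N1-C6, the point at 73% of the stretch of the path in which the bonds change has an electronic energy at B3LYP-D3(BJ)/def2-SVP in the gas phase of 48.5 kcal/mol below the complex of the two partners, with 1.63 Å for C7-C8 (bond order 1.01), 1.83 Å for N1-C6 (0.90). At 73% of that stretch the path is not yet at its end: the energy there lies 54.6 kcal/mol above the minimum at the product end of the path. For the whole step the calculation finds a -103.1 kcal/mol reaction energy between the minima at the two ends of the path, in electronic energy at B3LYP-D3(BJ)/def2-SVP in the gas phase.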